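Start with what sits around the ring in `C/C(C(F)F)=[C:4]1/[CH2:1][C:9](=O)[O:8]1`. C4 carries the exocyclic double bond, and the other carbon of that bond bears a methyl group and a difluoromethyl group. C4 is also bonded to the ring oxygen O8 and to the methylene carbon C1, and C9 is the carbonyl carbon between C1 and O8. So you have a four-membered ring, and how can it come apart? Along either pair of opposite ring bonds. The loss of a ketene breaks C1-C4 and C9-O8: `C/C(C(F)F)=[C:4]1/[CH2:1][C:9](=O)[O:8]1>>CC(C(F)F)=[C:4]=[O:8].O=[C:9]=[CH2:1]`. The loss of carbon dioxide breaks C1-C9 and O8-C4: `C/C(C(F)F)=[C:4]1/[CH2:1][C:9](=O)[O:8]1>>CC(C(F)F)=[C:4]=[CH2:1].O=[C:9]=[O:8]`.

What would you guess from the structures alone? The forecaster judged that the acyl bond C9-O8 would be the weakest bond of the ring. It reasoned that the two cumulated carbonyl pieces could take shape while the ring was still partly intact. The forecaster thought that O8-C4 would be stiffened by conjugation of the oxygen lone pair with the exocyclic double bond. It argued that C1-C9 would get no help beyond the opening of the ring itself. The forecaster reasoned that a difluoromethyl group would be tolerated well on a ketene carbon and that it would slightly disfavour an allene end. The forecaster expected that the loss of a ketene would show the lower barrier, and it also guessed the size of the gap.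

Energies are given in electronic energy at ωB97M-V/def2-TZVP//B3LYP-D3(BJ)/def2-SVP in the gas phase, unless something else is named, and a barrier is counted from the reactant at its lowest located minimum. On the order of the two barriers, the blind forecast that the loss of a ketene path would have the lower barrier holds: the barrier in electronic energy above the reactant at its lowest located minimum at ωB97M-V/def2-TZVP//B3LYP-D3(BJ)/def2-SVP in the gas phase on the loss of carbon dioxide path, 53.7 kcal/mol, is higher than that on the loss of a ketene path, 45.8 kcal/mol. The blind forecast of 8.0 kcal/mol for the gap by which the loss of a ketene path would lie below the other, both barriers taken in electronic energy above the reactant at its lowest located minimum at ωB97M-V/def2-TZVP//B3LYP-D3(BJ)/def2-SVP in the gas phase, came out 0.1 kcal/mol too large, which counts as a hit.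

Where does that leave the fork? The loss of a ketene path is favoured over the loss of carbon dioxide path, of the paths computed, and the barrier in electronic energy above the reactant at its lowest located minimum at ωB97M-V/def2-TZVP//B3LYP-D3(BJ)/def2-SVP in the gas phase of the loss of carbon dioxide path lies 7.9 kcal/mol above that of the loss of a ketene path. And the two product sides? The reaction energy in electronic energy between the separate, relaxed molecules of the two sides at ωB97M-V/def2-TZVP//B3LYP-D3(BJ)/def2-SVP in the gas phase on the loss of carbon dioxide path, 1.0 kcal/mol, is lower than that on the loss of a ketene path, 30.0 kcal/mol.

Now walk each path to its transition state and ask how the breaking bonds stand there. Charges are IAO charges and bond orders are Wiberg bond orders in the IAO basis, at B3LYP-D3(BJ)/def2-SVP. Take the loss of a ketene. The two breaking bonds have made 55% of their change in bond order on average at the transition state of the loss of a ketene path, and the transition state of the loss of a ketene path is central. Of the two bonds in play, C9-O8 is further along than C1-C4 at the transition state of the loss of a ketene path.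

Now the loss of carbon dioxide. The two breaking bonds have made 61% of their change in bond order on average at the transition state of the loss of carbon dioxide path, and the transition state of the loss of carbon dioxide path is late. Here too you can compare the pair: O8-C4 is further along than C1-C9 at the transition state of the loss of carbon dioxide path. How evenly do the two bonds move on each path? The synchronicity at the transition state of the loss of a ketene path, 0.46, is smaller than that at the transition state of the loss of carbon dioxide path, 0.70.

Next come the charges, atom by atom around the ring. At the methylene carbon, the charge on C1 at the transition state of the loss of a ketene path, -0.34 e, is more positive than that at the transition state of the loss of carbon dioxide path, -0.39 e. At the ring oxygen, the charge on O8 at the transition state of the loss of a ketene path, -0.54 e, is more negative than that at the transition state of the loss of carbon dioxide path, -0.51 e. For the carbonyl carbon, the charge on C9 at the transition state of the loss of a ketene path, 0.58 e, and that at the transition state of the loss of carbon dioxide path, 0.59 e, are about the same. That leaves the ring carbon with the exocyclic double bond: the charge on C4 at the transition state of the loss of a ketene path, 0.29 e, is more positive than that at the transition state of the loss of carbon dioxide path, 0.23 e.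

Does the charge on C4 at the transition state go along with the barrier?

In this pair the lower barrier in electronic energy above the reactant at its lowest located minimum at ωB97M-V/def2-TZVP//B3LYP-D3(BJ)/def2-SVP in the gas phase goes with the more positive charge on C4 at the transition state.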